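A: In `CCC[C:1]#[N+:5][S-:2].COC[CH:9]=[CH2:3]>>CCC[C:1]1=[N:5][S:2][CH2:3][C@@H:9]1COC`, which bonds change, and what sits at the reacting atoms?

B: Begin with the groups. A propyl chain sits on C1 of the nitrile sulfide `CCC[C:1]#[N+:5][S-:2]`, at one end of the three-atom unit C1, N5, S2. On the alkene `[CH2:3]=[CH:9]COC`, C9 carries one hydrogen and a methoxymethyl group, and C3 is a methylene end with two hydrogens.

As drawn, from left to right, this step is a 1,3-dipolar cycloaddition of a nitrile sulfide to an alkene.

In the nitrile sulfide, C1 is triple-bonded to N5, N5 bears a formal positive charge, and S2 bears a formal negative charge. The product side holds one molecule, `CCC[C:1]1=[N:5][S:2][CH2:3][C@@H:9]1COC`, with no formal charges. Two bonds form: C1-C9 joins the propyl-bearing carbon to the carbon with the methoxymethyl group, and S2-C3 joins the sulfur to the methylene end. C9-C3 drops to a single bond, and C1-N5, triple on the reactant side, is drawn double on the product side. The product is a five-membered ring of one sulfur, one nitrogen and three carbons. C9 now bears four different substituents, and the product is drawn with one defined configuration at that centre.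

All energies are electronic energies in the gas phase; both levels are run on one set of geometries, from B3LYP-D3(BJ)/def2-SVP; by reaction energy is meant the difference between the separate, relaxed molecules of the two sides. For this step the calculation gives a reaction energy of -36.0 kcal/mol at B3LYP/def2-SVP and of -44.3 kcal/mol at B3LYP-D3(BJ)/def2-SVP; that is a shift of -8.3 kcal/mol. Over 792 counted steps of this class, the median shift is -10.1 kcal/mol and eight of ten fall between -11.9 kcal/mol and -8.1 kcal/mol; this step, one of those counted, lies inside that span. With a further step of this class in hand, its reaction energy at B3LYP/def2-SVP less 10.1 kcal/mol stands for the one at B3LYP-D3(BJ)/def2-SVP; the margin is 2.0 kcal/mol (how far the span above reaches from its median); the margin tells how well the one level can stand in for the other in this class, not how accurate either is. For this step the rule yields -36.0 kcal/mol less 10.1 kcal/mol, that is -46.1 kcal/mol; the calculation at B3LYP-D3(BJ)/def2-SVP has -44.3 kcal/mol, a gap of 1.8 kcal/mol, inside the margin.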